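Take the reaction as drawn: `COC(=O)C[N+:5](=[CH2:6])[O-:3].Fc1cc(F)cc([C:8]#[CH:1])c1>>COC(=O)C[N:5]1[CH2:6][CH:1]=[C:8](c2cc(F)cc(F)c2)[O:3]1`. On the left, N5 carries a formal positive charge and O3 a formal negative one. C6 is a methylene end on N5, and the third substituent of N5 is a methylene group that leads to the methyl ester. In the other molecule the triple bond ends in C1, which holds a hydrogen, and in C8, which holds a phenyl ring with two fluorine atoms.

The step drawn here, read from left to right, is a 1,3-dipolar cycloaddition of a nitrone to an alkyne.

Which bonds change? C6-C1 forms and O3-C8 forms, so a ring of five atoms closes, made up of N5, C6, C1, C8 and O3. C6-N5 drops to a single bond. C1-C8 is drawn triple on the left and double on the right.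

Where do the geometries come from? The saddle point and the minima on both sides were optimised at B3LYP-D3(BJ)/def2-SVP in the gas phase, and every other level here is a single point on those geometries. At the saddle point the reacting atoms form a ring of five atoms.

How high is the barrier at the geometry's own level, and what lies between the two sides of the equation? What follows is electronic energy at B3LYP-D3(BJ)/def2-SVP in the gas phase, with each barrier counted from the separated molecules, wherever nothing else is named. For this step the calculation arrives at a barrier of 2.6 kcal/mol in electronic energy above the separated molecules at B3LYP-D3(BJ)/def2-SVP in the gas phase. Between reactants and product stands a reaction energy of -56.6 kcal/mol in electronic energy between the separate, relaxed molecules of the two sides at B3LYP-D3(BJ)/def2-SVP in the gas phase.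

What stands at B3LYP/def2-SVP, with the basis set kept? The single point on the same geometries yields a barrier of 12.5 kcal/mol in electronic energy above the separated molecules at B3LYP/def2-SVP//B3LYP-D3(BJ)/def2-SVP in the gas phase. For the two sides of the equation it yields a reaction energy of -46.9 kcal/mol in electronic energy between the separate, relaxed molecules of the two sides at B3LYP/def2-SVP//B3LYP-D3(BJ)/def2-SVP in the gas phase. In electronic energy in the gas phase, the change from B3LYP-D3(BJ)/def2-SVP to B3LYP/def2-SVP//B3LYP-D3(BJ)/def2-SVP raises the barrier, counted from the separated molecules, by 9.9 kcal/mol.

And what stands at ωB97M-V/def2-TZVP, where both the density functional and the basis set are new? This single point places the saddle point at a barrier of 8.9 kcal/mol in electronic energy above the separated molecules at ωB97M-V/def2-TZVP//B3LYP-D3(BJ)/def2-SVP in the gas phase. The two sides of the equation stand at a reaction energy of -56.2 kcal/mol in electronic energy between the separate, relaxed molecules of the two sides at ωB97M-V/def2-TZVP//B3LYP-D3(BJ)/def2-SVP in the gas phase. In electronic energy in the gas phase, the change from B3LYP-D3(BJ)/def2-SVP to ωB97M-V/def2-TZVP//B3LYP-D3(BJ)/def2-SVP raises the barrier, counted from the separated molecules, by 6.3 kcal/mol.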